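What do the drawn structures show on their own? In `[H]/[N:4]=[CH:3]/[C:7](/C(C)=C/C)=[CH2:6]` the imine nitrogen N4 carries one hydrogen and is doubly bonded to C3. C3 is singly bonded to C7. C7 bears a terminal methylene end, C6, and a methyl-substituted propenyl group that takes no part in the bond changes. H6 is one of the hydrogens on C6. On the product side stand `[NH2+:4]=[CH-:3]`, drawn with a positive formal charge on N4 and a negative one on C3, and `C/C=C(\C)[C:7]#[CH:6]`, where C7 and C6 are drawn with a triple bond. So C7-C3 breaks. C6-H6 breaks as well, and N4-H6 forms.

What would one expect with nothing but these drawings? The forecaster reasoned that H6 would have to cross within a tight cyclic array of the reacting atoms. It reasoned that the small charged fragment should be a poor product, so that the saddle point should come late. The forecaster pictured the nitrogen lone pair starting the process, so it expected C6-H6 to give way ahead of C7-C3. With no intermediate in view, the forecaster thought that the path would be one continuous stage. From the tight transfer and the poor product it guessed a barrier for the step.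

Before any number can be weighed, what is being counted has to be fixed: unless something else is named, an energy here is an electronic energy at B3LYP-D3(BJ)/def2-SVP in the gas phase, and a barrier is counted from the minimum at the reactant end of the path. The second convention to know is that bond orders are Wiberg bond orders in the IAO basis.

Where do the atoms stand at the reactant end of the stretch? The thing to look at is the gap between N4 and H6, and the bond from C7 to the imine carbon: at 1% of the stretch of the path in which the bonds change the electronic energy at B3LYP-D3(BJ)/def2-SVP in the gas phase is 14.3 kcal/mol above the minimum at the reactant end of the path, with N4-H6 at 2.07 Å (bond order 0.03), C7-C3 at 1.66 Å (0.94), C6-H6 at 1.09 Å (0.91).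

How high is the top? The calculation gives a barrier of 85.5 kcal/mol in electronic energy above the minimum at the reactant end of the path at B3LYP-D3(BJ)/def2-SVP in the gas phase. A second functional on the same geometries yields a barrier of 86.3 kcal/mol in electronic energy above the minimum at the reactant end of the path at ωB97M-V/def2-TZVP//B3LYP-D3(BJ)/def2-SVP in the gas phase. On the height, the blind forecast of 70.0 kcal/mol for the barrier in electronic energy above the minimum at the reactant end of the path at B3LYP-D3(BJ)/def2-SVP in the gas phase lies 15.5 kcal/mol under the calculated value.

Where on the stretch does that top sit? By the computed path, the transition state lies at 62% of the stretch of the path in which the bonds change. The blind forecast that the transition state would be late holds: judged by how far the bond changes have come, the transition state is late.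

Does the hydrogen leave carbon and reach nitrogen in separate moves? For these two bonds to H6, along the path C6-H6 and N4-H6 change together. What of the carbon-carbon bond set against the bond from C6 to H6? As to that sequence, the blind forecast that C6-H6 would change before C7-C3 along the path stays open: the calculation does not settle it.

Is there any pause along the way? The forecast that the path would run in one stage holds: the path runs in one stage.

What remains to check is the product end, where the two fragments and the place of H6 are to be looked at: at 99% of the stretch of the path in which the bonds change the electronic energy at B3LYP-D3(BJ)/def2-SVP in the gas phase is 79.9 kcal/mol above the minimum at the reactant end of the path, with N4-H6 at 1.04 Å (bond order 0.82), C7-C3 at 2.70 Å (0.06), C6-H6 at 1.98 Å (0.06).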